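On the left side of the step, the azimine `CC/[N:1]=[N+:5](\C)[N-:9]C(C)=O` carries an ethyl group on N1, a methyl group on N5 and an acetyl group on N9, attached there through its carbonyl carbon. Its partner is the alkyne `Cl[C:3]#[CH:6]`, with a chlorine atom on C3 and a hydrogen atom on C6. The right side is the single molecule `CC[N:1]1[N:5](C)[N:9](C(C)=O)[C:3](Cl)=[CH:6]1`. As drawn, from left to right, this step is a 1,3-dipolar cycloaddition of an azimine to an alkyne.

In the azimine, N1 and N5 share a double bond, N5 bears a formal positive charge and N9 a formal negative charge. In the alkyne, C3 and C6 share a triple bond. The two new bonds on the product side are N1-C6 and N9-C3. N1-N5 drops to a single bond, and C6-C3 drops to a double bond. No connection between atoms on the left side is gone on the right side. The product ring holds five atoms, in the sequence N1, N5, N9, C3, C6, and the product carries no formal charges. Each of the three ring nitrogens has three singly bonded neighbours, and the ring carbons keep the chlorine atom on C3 and the hydrogen atom on C6.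

Both levels are run on one set of geometries, from B3LYP-D3(BJ)/def2-SVP; the comparison is of electronic energies in the gas phase; by reaction energy is meant the difference between the separate, relaxed molecules of the two sides. The reaction energy of this step is -64.7 kcal/mol at M06-2X/def2-TZVP, -67.6 kcal/mol at ωB97M-V/def2-TZVP; the shift is -2.9 kcal/mol. In this class, with 413 steps counted, the shift has a median of -2.8 kcal/mol, eight of ten from -3.7 kcal/mol to -1.8 kcal/mol; this step, one of those counted, lies inside that span. For a further step in this class, its reaction energy at M06-2X/def2-TZVP less 2.8 kcal/mol stands for the one at ωB97M-V/def2-TZVP, usually to within 1.0 kcal/mol, that span's farthest reach from its median; that margin is on the change of level alone. For this step the rule yields -64.7 kcal/mol less 2.8 kcal/mol, that is -67.5 kcal/mol, against -67.6 kcal/mol at ωB97M-V/def2-TZVP, 0.1 kcal/mol away, inside the margin.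

How often such an estimate holds was counted on some computed cases of the class; for further cases it may hold less often.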